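`[CH:5]#[N+:8][CH2-:2].N#CC[CH:3]=[CH2:9]>>N#CC[C@H:3]1[CH:5]=[N:8][CH2:2][CH2:9]1`

`[CH:5]#[N+:8][CH2-:2].C[Se][CH:3]=[CH2:9]>>C[Se][C@H:3]1[CH:5]=[N:8][CH2:2][CH2:9]1`

Each of the two reactions drawn here, read from left to right, is a 1,3-dipolar cycloaddition of a nitrile ylide to an alkene.

What stays the same in both reactions is the nitrile ylide, `[CH:5]#[N+:8][CH2-:2]`, a three-atom chain: C5 is the end carbon bearing one hydrogen, N8 is the central nitrogen with the formal positive charge, and C2 is a methylene end with the formal negative charge. Its partner each time is an alkene with a bare methylene end, C9, and a carbon bearing the substituent, C3. Two new bonds form, C5-C3 and C2-C9, C3-C9 drops to a single bond, and C5-N8 drops from a triple to a double bond; no bond breaks. The one group that changes stands on C3, an atom of a new bond: the cyanomethyl member carries a cyanomethyl group there, and the methylseleno member carries a methylseleno group, joined through selenium. Each product is a five-membered ring holding one nitrogen and a carbon-nitrogen double bond. In each product the group stands on the ring carbon C3, bonded to C5 and C9.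

One set of geometries, from B3LYP-D3(BJ)/def2-SVP, serves both kinds of energy, and the harmonic frequencies come from there too; a barrier means, for both members, the height above the separated molecules; gaps of 1.0 kcal/mol or less are left uncalled; the level B3LYP-D3(BJ)/def2-SVP and the gas phase apply to every barrier here; to get the zero-point-corrected energy, the harmonic vibrations' zero-point energy is added to the electronic energy.

The barriers in electronic energy are 2.4 kcal/mol for the cyanomethyl member and 4.6 kcal/mol for the methylseleno member, a gap of 2.2 kcal/mol with the cyanomethyl member as the lower.

In the zero-point-corrected energy, the cyanomethyl member has a barrier of 4.1 kcal/mol and the methylseleno member one of 5.9 kcal/mol, a gap of 1.8 kcal/mol with the cyanomethyl member as the lower.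

Going from electronic energy to the zero-point-corrected energy, the barrier of the cyanomethyl member moves by +1.7 kcal/mol, that of the methylseleno member by +1.3 kcal/mol; the gap, the methylseleno member's barrier less the cyanomethyl member's, goes from +2.2 kcal/mol to +1.8 kcal/mol: a move of 0.4 kcal/mol.

Taking the counted pairs of the class together, 84 pairs of 96 reactions, by size, the median move is 1.3 kcal/mol for a barrier and 0.1 kcal/mol for a gap, and eight gaps of ten move by 0.3 kcal/mol or less; of the 57 pairs whose gap is called in electronic energy, the order in the zero-point-corrected energy is the same in 56, the reverse in none and too close to call in 1; the class's count takes in this pair too.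

With a further pair of the class in view, carry the gap over from electronic energy to the zero-point-corrected energy unchanged and allow 0.3 kcal/mol, which covers eight cases of ten; a single barrier is another matter: its median move, 1.3 kcal/mol, is at least twice the gap's, 0.1 kcal/mol; these numbers are on the change of the kind of energy alone, not on how true the harmonic treatment is.

The gap of this pair moves by 0.4 kcal/mol, which lies beyond the 0.3 kcal/mol that covers eight cases of ten; and the order stands: the lower barrier is the cyanomethyl member's in electronic energy and in the zero-point-corrected energy.

How often such an estimate holds was counted on some computed cases of the class; for further cases it may hold less often.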